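Which groups sit on or next to the reacting atoms in `C/[N:2]=[N+:1](\C)[N-:6]C1CC1.FC(F)[C:3]#[CH:8]>>C[N:2]1[N:1](C)[N:6](C2CC2)[CH:8]=[C:3]1C(F)F`? The step drawn here, read from left to right, is a 1,3-dipolar cycloaddition of an azimine to an alkyne.

The azimine is a chain of three nitrogen atoms, N2, N1 and N6. N2 carries a methyl group. The central atom N1 carries a second methyl group. N6 carries a cyclopropyl group, attached through one of the three carbons of that ring. N2 is double-bonded to N1, N1 bears the formal positive charge and N6 the formal negative charge.

What does the alkyne bring? Its triple bond joins C3 and C8. C3 carries a difluoromethyl group, whose carbon holds two fluorine atoms and one hydrogen atom. C8 carries one hydrogen atom.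

Which atoms become joined? The two ends of the nitrogen chain take up the two alkyne carbons. N2-C3 forms, and this joins the end with the methyl group to the carbon with the difluoromethyl group. N6-C8 forms, and this joins the end with the cyclopropyl group to the carbon with the hydrogen atom.

What happens to the multiple bonds as drawn? N2-N1 drops to a single bond. C3-C8 drops to a double bond. No bond is drawn as broken.

What is new in the product? It holds a five-membered ring of three nitrogen atoms and two carbon atoms, and its structure carries no formal charges. Each ring atom keeps its group: methyl on N2 and on N1, cyclopropyl on N6, hydrogen on C8, difluoromethyl on C3.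

Both barriers are electronic energies in the gas phase, counted from the separated molecules, on geometries from B3LYP-D3(BJ)/def2-SVP. At B3LYP-D3(BJ)/def2-SVP this step's barrier is 6.7 kcal/mol, at B3LYP-D3(BJ)/def2-TZVP 11.7 kcal/mol: a move by +5.0 kcal/mol. That move has a median of +5.2 kcal/mol in its class (255 steps computed alike) and runs from +3.7 kcal/mol to +6.3 kcal/mol in eight of ten: this step lies inside that span. Add the class's median to a barrier at B3LYP-D3(BJ)/def2-SVP: in eight of ten or more of these steps the sum lay within 1.5 kcal/mol of the barrier at B3LYP-D3(BJ)/def2-TZVP; on a next step of the class allow for as much. Tried on this step: 11.9 kcal/mol expected, 11.7 kcal/mol found at B3LYP-D3(BJ)/def2-TZVP: off by 0.2 kcal/mol, inside the allowance.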